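`O=[C:6]=[CH:9]Br.C1CC1[CH:2]=[O:1]`

On C9 of bromoketene, `O=[C:6]=[CH:9]Br`, sit a bromine atom and a hydrogen. C9 is doubly bonded to C6, the central carbon of the ketene unit, and C6 carries the terminal oxygen through a second double bond. The other molecule, `C1CC1[CH:2]=[O:1]`, is cyclopropanecarbaldehyde: its carbonyl carbon C2 bears a hydrogen and a cyclopropyl group, and a double bond joins C2 to the carbonyl oxygen O1. Bromine is the one group other than hydrogen on the ketene's end carbon, and the cyclopropyl group is the one on the aldehyde's carbonyl carbon.

The step as drawn is `O=[C:6]=[CH:9]Br.C1CC1[CH:2]=[O:1]>>O=[C:6]1[C@@H:9](Br)[C@H:2](C2CC2)[O:1]1`. The two molecules join at two sites: C9-C2 forms between the ketene's end carbon and the carbonyl carbon, and C6-O1 closes between the central ketene carbon and the carbonyl oxygen. In the same step, C9-C6 drops to a single bond and C2-O1 drops to a single bond.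

The product, `O=[C:6]1[O:1][C@@H:2](C2CC2)[C@@H:9]1Br`, is a beta-lactone with a four-membered ring. Around that ring run C6, C9, C2 and O1. The terminal oxygen of the ketene stays outside the ring as the lactone's carbonyl oxygen on C6. C9, next to that carbonyl carbon, keeps its bromine and its hydrogen. C2 keeps its cyclopropyl group and its hydrogen, and it is bonded to the ring oxygen O1. The bromine and the cyclopropyl group therefore stand on neighbouring ring carbons. C9 and C2 are both stereocentres in the product, and the structure as written specifies the configuration at each. The bonds of the cyclopropyl ring and the carbon-bromine bond are the same on both sides of the drawn reaction.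

30 reactions that we have computed ourselves make up a card of this reaction's class: each, as drawn, a [2+2] cycloaddition of a ketene with a carbonyl compound to a beta-lactone, each with a path that joins its two ends; all of them pair a monosubstituted ketene with an aliphatic aldehyde, come from parent structures in which the group on the ketene's end carbon and the group on the aldehyde's carbonyl carbon are varied, and have 7 to 9 non-hydrogen atoms in all. Energies are electronic energies at ωB97M-V/def2-TZVP//B3LYP-D3(BJ)/def2-SVP in the gas phase; a barrier counts from the separated molecules. The card's barriers have a median of 18.2 kcal/mol; eight of ten lie between 11.7 kcal/mol and 23.1 kcal/mol. As an estimate for a member left out, the median of the others has a mean absolute error of 3.0 kcal/mol; for 50% of the members it lies within two kcal/mol. Made without this reaction, the estimate is 18.3 kcal/mol. Its calculated barrier is 17.4 kcal/mol. This barrier lies inside the span in which eight of ten of the card's barriers lie. At 0.9 kcal/mol too high, the estimate's miss is smaller than the card's mean error of 3.0 kcal/mol. At the saddle point, for C9-C2 eight of ten of the card's reactions have 2.32 Å to 2.46 Å, the card estimates 2.39 Å, and the calculation gives 2.42 Å; for C6-O1 eight of ten of the card's reactions have 1.59 Å to 1.80 Å, the card estimates 1.75 Å, and the calculation gives 1.61 Å. As judged by how far its bonds have changed, the saddle point is central.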